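Bonds to be made and broken, by atom label, on this drawing: `N#Cc1ccc(-c2ccc(-[c:5]3[n:2][s:3][c:6](=O)[o:8]3)cc2)cc1>>N#Cc1ccc(-c2ccc([C:5]#[N+:2][S-:3])cc2)cc1.O=[C:6]=[O:8]`. The step drawn here, read from left to right, is a loss of carbon dioxide from a 1,3,4-oxathiazol-2-one to a nitrile sulfide.

The left side is a single molecule, `N#Cc1ccc(-c2ccc(-[c:5]3[n:2][s:3][c:6](=O)[o:8]3)cc2)cc1`: a five-membered ring holding sulfur, nitrogen, oxygen and two carbons, attached to a biphenyl unit that has a cyano group at the para position of its outer ring. The ring runs C5, N2, S3, C6, O8 and closes on C5. C5 is the ring carbon that carries the biphenyl unit. C6 is a carbonyl carbon, and its exocyclic oxygen has no label in the drawing.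

The right side is two molecules, `N#Cc1ccc(-c2ccc([C:5]#[N+:2][S-:3])cc2)cc1` and `O=[C:6]=[O:8]`. C5-O8 breaks and S3-C6 breaks. These two bonds share no atom: C6-O8 lies between them along one arc of the ring, and C5-N2 and N2-S3 along the other. Cutting both opens the ring into two fragments, a chain of C5, N2 and S3 and a unit of C6, O8 and the carbonyl oxygen. No bond is drawn between atoms that were unbonded on the left. C5-N2 is drawn as a triple bond on the right, and S3 is the terminal atom of the chain. N2 carries a formal plus charge and S3 a formal minus charge, while the left side is drawn with no formal charges. C6-O8 rises to a double bond, which makes C6 the central carbon of carbon dioxide. The biphenyl unit of the larger product has the cyano group at one end and the chain at the other.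

In this class one molecule becomes two; energies, geometries and harmonic frequencies alike come from B3LYP-D3(BJ)/def2-SVP, gas phase; the two reaction energies told here are taken between the separate, relaxed molecules of the two sides, as the product side's energy less the reactant side's; each species counts as an ideal gas at 1 atm, 298.15 K. For this step the calculation gives a reaction energy of 14.6 kcal/mol in electronic energy and of 0.9 kcal/mol in free energy: its correction is -13.7 kcal/mol. -12.4 kcal/mol is the entropy term by itself: splitting one molecule into two trades vibration for translation and rotation; the remaining -1.3 kcal/mol of the correction comes from zero-point energy and thermal enthalpy. Class aside, over 8,144 computed steps in which one molecule becomes two, none larger than 24 non-hydrogen atoms, the correction has a median of -15.1 kcal/mol, and four in five lie between -17.1 kcal/mol and -13.3 kcal/mol; a step of an unknown class can go by this: take 15.1 kcal/mol off its electronic reaction energy, give or take 2.0 kcal/mol. That margin comes from the steps counted, most of which lose a small molecule, and does not hold for every class: many steps that split a molecule take off about 18 kcal/mol. In this class by itself 261 steps are counted: a median correction of -14.0 kcal/mol, with four in five from -14.4 kcal/mol to -13.8 kcal/mol; this step's own correction lies over that range. To estimate the reaction energy in free energy of a further step of this class, take 14.0 kcal/mol off its electronic reaction energy and allow 0.4 kcal/mol (how far that range reaches from its median); a margin here is on the correction alone, not on the reaction energy's own accuracy. On this step the coarser rule gives -0.5 kcal/mol against 0.9 kcal/mol computed: 1.4 kcal/mol apart, inside the coarser rule's margin of 2.0 kcal/mol. With the class known, 14.6 kcal/mol less 14.0 kcal/mol comes to 0.6 kcal/mol, which leaves 0.3 kcal/mol to the computed 0.9 kcal/mol, inside the class's margin of 0.4 kcal/mol; of the two the class's rule lands nearer; a step beyond the end of the class's range that lies nearer the median can still lie inside the class's margin, which is that range's longer side.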